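How high is the barrier of the step `C1(n2cc(C(=O)O)c(c3c2nc(N2CC/C(=N\OC)[C@H](C2)[N:6](C2CC2)CCC[CH2:1][Br:8])c(F)c3)=O)CC1>>c1c2c(=O)c(cn(c2nc(c1F)N1CC/C(=N\OC)[C@H](C1)[N+:6]1(CCC[CH2:1]1)C1CC1)C1CC1)C(=O)O.[Br-:8]`, and how long are N6-C1 and C1-Br8 at its transition state?

The forecaster saw the structures, the bonds that change, the level and the medium, and it saw no number of the calculation. In kind, the step is a displacement of bromide by an amine of the same chain, which closes a ring. In the reactant N6 bears a cyclopropyl group, a ring carbon and a four-carbon chain, and the terminal carbon of that chain, C1, bears Br8. N6 carries no formal charge there. In the product N6 carries a formal positive charge, and Br8 has become bromide. The new ring is five-membered, counting its nitrogen and four carbons. N6-C1 forms and C1-Br8 breaks.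

The forecaster reasoned that two neutral centres become a cation and an anion, and it thought that this separation of charge should push the barrier up. It reasoned that the tether should hold the nitrogen lone pair near the back of the carbon under attack. The forecaster expected the short chain to bend the angle at C1 somewhat from straight. It also thought that the cyclopropyl group should slightly weaken the donor power of the lone pair. Against this, the forecaster argued that the large molecule should stabilise the separating charge internally, and it expected bromide to be a good leaving group. The forecaster pictured a transition state with much ion-pair character, so it expected C1-Br8 to be stretched beyond its normal length. It also expected N6-C1 to be largely formed but long.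

Now for the energies. The structures and energies rest on OrbMol v2, a neural network potential. Numbers mean gas-phase electronic energy, counted from the path's first minimum, save where noted. The step as drawn has a reaction energy of 4.1 kcal/mol, between the minima at either end, where the products lie together as an ion pair. The forward step has a barrier of 25.9 kcal/mol. The blind guess of 24.0 kcal/mol for the barrier ended up 1.9 kcal/mol too low. The path was traced from one initial conformer.

Next come the two bonds, beginning with the pictures on either side of the saddle point. The reactant has C1-Br8 measuring 1.96 Å at the reactant end. The product has an N6-C1 distance of 1.53 Å in the path's last minimum. The bond orders are Wiberg values, by GFN2-xTB. The saddle point shows a bond order of 0.34 for N6-C1 in the transition structure and a bond order of 0.51 for C1-Br8. By bond order, N6-C1 is less fully formed than the forecaster expected.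

The geometry of the saddle point answers the second half of the question. The optimised structure shows C1-Br8 of length 2.56 Å at the saddle. The guess of 2.50 Å for C1-Br8 came out 0.06 Å too short. The same structure has N6-C1 at 2.05 Å in the transition structure. The forecast of 2.05 Å for N6-C1 turned out right to the printed digit. The potential imitates ωB97M-V in def2-TZVPD. The reaction energy is uphill only because nothing solvates the ions in the gas phase: in a polar solvent such a ring closure runs downhill, to the ammonium salt.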